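`C[N+:2](=[CH2:1])[CH2-:4].N#CC[CH:5]=[CH2:7]`

A: What does an acetyl group on C1 change in `C[N+:2](=[CH2:1])[CH2-:4].N#CC[CH:5]=[CH2:7]>>C[N:2]1[CH2:1][CH2:7][C@@H:5](CC#N)[CH2:4]1`?

B: Let us begin with the bonds. Two new bonds form, C1-C7 and C4-C5, and they close a ring of five atoms through N2. C7-C5 and C1-N2 each drop to a single bond, and no bond breaks in the drawing. That is the hydrogen member, with the dipole `[CH2:1]=[N+:2]([CH2-:4])C` and the alkene `[CH2:7]=[CH:5]CC#N`, whose cyanomethyl group stands on C5. The product is `C[N:2]1[CH2:1][CH2:7][C@@H:5](CC#N)[CH2:4]1`. In the acetyl member the alkene stays as it is and the dipole becomes `[CH2-:4]/[N+:2](C)=[CH:1]/[C:6](C)=O`: one hydrogen on C1 has given way to the acetyl group, joined through its carbonyl carbon C6. The product is then `C[C:6](=O)[C@H:1]1[CH2:7][C@@H:5](CC#N)[CH2:4][N:2]1C`. The change sits directly on a reacting atom, one that gains a bond, and C4 at the other end of the dipole keeps its two hydrogens.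

That leaves three questions. How high is the barrier with the acetyl group, compared with hydrogen? What happens to C1-C7, the bond at the substituted atom, at the transition state? And what of C4-C5, at the other end?

Take the barrier. Energies are given in electronic energy at ωB97M-V/def2-TZVP//B3LYP-D3(BJ)/def2-SVP in the gas phase and a barrier is counted from the separated molecules, unless something else is named. In the calculation, from the hydrogen member to the acetyl member the barrier in electronic energy above the separated molecules at ωB97M-V/def2-TZVP//B3LYP-D3(BJ)/def2-SVP in the gas phase goes up by 5.6 kcal/mol, from -3.0 kcal/mol to 2.6 kcal/mol.

Now the transition states. In the hydrogen member it is endo; in the acetyl member it is endo, with the acetyl carbonyl turned s-cis to the reacting C1-N2 double bond. To follow the bonds, note that the bond orders are of Wiberg's kind, in the IAO basis, at B3LYP-D3(BJ)/def2-SVP. Begin at the substituted carbon, with C1-C7: the share of its change in bond order that C1-C7 has made at the transition state of the acetyl member, 28%, is larger than that at the transition state of the hydrogen member, 22%. Now C4-C5, at the other end of the dipole: the share of its change in bond order that C4-C5 has made at the transition state of the acetyl member, 34%, is larger than that at the transition state of the hydrogen member, 20%. Within the hydrogen member, at the transition state of the hydrogen member, C1-C7 and C4-C5 are about equally far along. Taking the pair of bonds, the mean share of their change in bond order that the two forming bonds have made at the transition state of the hydrogen member, 21%, is smaller than that at the transition state of the acetyl member, 31%. Where on the path do the two structures stand? The transition state is early in both members. How evenly do the two bonds change? The synchronicity at the transition state of the acetyl member, 0.89, is smaller than that at the transition state of the hydrogen member, 0.97. Where does the step end? In the computed products, the reaction energy in electronic energy between the separate, relaxed molecules of the two sides at ωB97M-V/def2-TZVP//B3LYP-D3(BJ)/def2-SVP in the gas phase for the acetyl member, -61.8 kcal/mol, is higher than that for the hydrogen member, -75.8 kcal/mol.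

Does the progress of C4-C5 go along with the barrier in this pair?

In this pair the lower barrier in electronic energy above the separated molecules at ωB97M-V/def2-TZVP//B3LYP-D3(BJ)/def2-SVP in the gas phase goes with the smaller share of its change in bond order that C4-C5 has made at the transition state.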